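Start with the bonds in `CC(C)/[CH:3]=[S+:5]/[O-:7].CO[C:2](C)=[CH2:6]>>CO[C@@:2]1(C)[C@@H:3](C(C)C)[S:5][O:7][CH2:6]1`: C3-C2 and O7-C6 have to form, and as drawn nothing breaks. C3-S5 drops to a single bond, and C2-C6 drops to a single bond. What do you get from that? Follow the atoms round: C2, C3, S5, O7, C6 and back to C2, a ring of five atoms with sulfur and oxygen as neighbours.

Now the one change. The methoxy member brings `CO[C:2](C)=[CH2:6]`, the methoxymethyl member brings `COC[C:2](C)=[CH2:6]`, and the partner `CC(C)/[CH:3]=[S+:5]/[O-:7]` stays as it is in both. Where does the change sit? On C2, an atom that gains a bond. In the methoxy member an oxygen is bonded straight to C2. In the methoxymethyl member a methylene carbon stands between that oxygen and C2. C6, the other alkene carbon, carries only hydrogens in both.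

You now have a few things to ask. How high is the barrier in each member? How far has C3-C2 come at the transition state, with the group sitting on one of its atoms? How far has O7-C6 come, at the other new bond? And where does each step end?

Take the barrier. Unless the sentence names something else, read every energy as electronic energy at ωB97M-V/def2-TZVP on geometries from B3LYP-D3(BJ)/def2-SVP in the gas phase and every barrier as measured from the separated molecules. In the calculation, going from the methoxy member to the methoxymethyl member lowers the barrier in electronic energy above the separated molecules at ωB97M-V/def2-TZVP//B3LYP-D3(BJ)/def2-SVP in the gas phase by 7.3 kcal/mol, from 29.1 kcal/mol to 21.8 kcal/mol.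

Now look at each transition state in turn. In the methoxy member the reacting atoms form a ring of five atoms, and the transition state is exo. Endo and exo go by the alkene's methyl group here, and not by the group that is varied. In the methoxymethyl member the reacting atoms form a ring of five atoms, and the transition state is exo.

How far have the bonds come? Bond orders are Wiberg bond orders in the IAO basis, at B3LYP-D3(BJ)/def2-SVP. Begin at the carbon with the group, which means C3-C2, and then go on to O7-C6. The two members are about the same in the mean share of their change in bond order that the two forming bonds have made, the share of its change in bond order that C3-C2 has made, the share of its change in bond order that O7-C6 has made and the synchronicity, all at the transition state. Which new bond has come further inside the methoxymethyl member? There, O7-C6 and C3-C2 are about equally far along at the transition state of the methoxymethyl member. And where on the path do you stand at this point? The transition state is early in both members.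

What about the end of the step, the finished ring? In the calculation, the reaction energy in electronic energy between the separate, relaxed molecules of the two sides at ωB97M-V/def2-TZVP//B3LYP-D3(BJ)/def2-SVP in the gas phase for the methoxy member, -26.5 kcal/mol, is higher than that for the methoxymethyl member, -32.8 kcal/mol.

You can also set a second pair of computed barriers side by side: the barrier in electronic energy above the separated molecules at B3LYP-D3(BJ)/def2-SVP in the gas phase for the methoxy member, 16.4 kcal/mol, is higher than that for the methoxymethyl member, 9.4 kcal/mol.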